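In the step `CC(=O)O[C:2]([CH:5]=[CH2:4])=[CH2:6].Clc1ccccc1[CH:7]=[O:1]>>CC(=O)O[C:2]1=[CH:5][CH2:4][O:1][C@H:7](c2ccccc2Cl)[CH2:6]1`, the ester group, an acetoxy unit bonded through its oxygen, sits on C2 of the diene, directly beside the methylene end C6, while the other terminus, C4, is a bare methylene end. On the other partner, C7 is the aldehyde carbon, doubly bonded to O1 and carrying a benzene ring with a chlorine on the ring position adjacent to the point of attachment. As drawn, from left to right, this step is a hetero-Diels-Alder reaction of a diene with a heterodienophile.

Two bonds form, C6-C7 and C4-O1, and a six-membered ring closes with the ester group still on C2. C7-O1 drops to a single bond, as do C6-C2 and C5-C4, and C2-C5 rises to a double bond. The transition state is endo, its reacting atoms forming a ring of six atoms. How high is the climb to that ring, and where does the product lie?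

The forecaster reasoned that the carbon-oxygen pi bond of an aldehyde is strong and polar. It judged such a carbonyl a poor dienophile without a Lewis acid. It expected a barrier above that of a typical alkene dienophile. The forecaster reasoned that trading a carbon-oxygen pi bond and a carbon-carbon pi bond for two sigma bonds would release energy. It expected a smaller release than in an all-carbon cycloaddition because the carbonyl pi bond is strong and the aldehyde would lose conjugation.

Turning to energies, energies are given in electronic energy at ωB97M-V/def2-TZVP//B3LYP-D3(BJ)/def2-SVP in the gas phase and a barrier is counted from the separated molecules, unless something else is named. The calculation finds a barrier of 19.4 kcal/mol in electronic energy above the separated molecules at ωB97M-V/def2-TZVP//B3LYP-D3(BJ)/def2-SVP in the gas phase. The blind forecast of 26.0 kcal/mol for the barrier in electronic energy above the separated molecules at ωB97M-V/def2-TZVP//B3LYP-D3(BJ)/def2-SVP in the gas phase turned out 6.6 kcal/mol too high.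

That count starts from the separated molecules. The complex of the two partners offers a second starting point. From that complex, the same saddle point stands at a barrier of 24.9 kcal/mol in electronic energy above the complex of the two partners at ωB97M-V/def2-TZVP//B3LYP-D3(BJ)/def2-SVP in the gas phase. The distance between these two zeros is a quantity of its own. Counted from the complex of the two partners the barrier in electronic energy at B3LYP-D3(BJ)/def2-SVP in the gas phase is 7.8 kcal/mol higher than counted from the separated molecules. One caution: in a basis of this size each partner borrows the other's basis functions once the two are close, which lowers the complex and the transition state by a few kcal/mol against the separated molecules (basis-set superposition).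

The level of theory is the other thing varied here. On the geometries optimised at B3LYP-D3(BJ)/def2-SVP, the saddle point's and those of the minima on both sides, the barrier in electronic energy above the separated molecules in the gas phase comes to 14.2 kcal/mol at B3LYP-D3(BJ)/def2-SVP, 20.1 kcal/mol at M06-2X/def2-TZVP, 17.5 kcal/mol at ωB97X-D/def2-SVP and 19.4 kcal/mol at ωB97M-V/def2-TZVP. In electronic energy in the gas phase, the change from B3LYP-D3(BJ)/def2-SVP to M06-2X/def2-TZVP//B3LYP-D3(BJ)/def2-SVP raises the barrier, counted from the separated molecules, by 5.9 kcal/mol. Likewise, in electronic energy in the gas phase, the change from B3LYP-D3(BJ)/def2-SVP to ωB97X-D/def2-SVP//B3LYP-D3(BJ)/def2-SVP raises the barrier, counted from the separated molecules, by 3.3 kcal/mol.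

There remains the place where the step leads. The path shows a reaction energy that comes to -18.2 kcal/mol in electronic energy between the minima at the two ends of the path at ωB97M-V/def2-TZVP//B3LYP-D3(BJ)/def2-SVP in the gas phase. The same two minima give a reaction energy that comes to -13.7 kcal/mol in electronic energy between the minima at the two ends of the path at B3LYP-D3(BJ)/def2-SVP in the gas phase. The overall step has a reaction energy that comes to -27.7 kcal/mol in electronic energy between the separate, relaxed molecules of the two sides at ωB97M-V/def2-TZVP//B3LYP-D3(BJ)/def2-SVP in the gas phase. The blind forecast of -17.0 kcal/mol for the reaction energy in electronic energy between the separate, relaxed molecules of the two sides at ωB97M-V/def2-TZVP//B3LYP-D3(BJ)/def2-SVP in the gas phase turned out 10.7 kcal/mol too high.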